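`FC(F)(F)[C:6]#[N+:5][O-:4].C[C:1]#[C:3]C>>C[c:1]1[c:6](C(F)(F)F)[n:5][o:4][c:3]1C`

`Fc1ccc([C:6]#[N+:5][O-:4])cc1.C[C:1]#[C:3]C>>C[c:1]1[c:6](-c2ccc(F)cc2)[n:5][o:4][c:3]1C`

Each of the two reactions drawn here, read from left to right, is a 1,3-dipolar cycloaddition of a nitrile oxide to an alkyne.

The single change between the two structures is the group on C6 of the nitrile oxide: the trifluoromethyl member carries a trifluoromethyl group there, and the 4-fluorophenyl member carries a 4-fluorophenyl group, a benzene ring joined to C6 through one ring carbon, with fluorine para to that carbon. In each nitrile oxide, C6 is triply bonded to N5 and N5 is singly bonded to O4; N5 bears a formal positive charge and O4 a formal negative charge. The partner is the same in both members: an alkyne of four carbons, with C1 and C3 joined by a triple bond and one methyl group on each. Two bonds form in each reaction: C6-C1 and O4-C3. As drawn, no bond breaks. The changed group stands directly on C6, one of the atoms that receive a new bond. In the products, C1, C6, N5, O4 and C3 make up a ring of five atoms, an isoxazole, in which C1-C3 and C6-N5 are ring bonds. A methyl group stays on each of C1 and C3, and C6 keeps its group, trifluoromethyl in one product and 4-fluorophenyl in the other.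

The barriers are given in electronic energy, in the gas phase; a barrier means, for both members, the height above the separated molecules; no lower barrier is named where the two lie within 1.0 kcal/mol; the geometries come from B3LYP-D3(BJ)/def2-SVP for both levels. At B3LYP-D3(BJ)/def2-SVP the calculation gives 9.6 kcal/mol for the trifluoromethyl member and 13.2 kcal/mol for the 4-fluorophenyl member; the gap is 3.6 kcal/mol, and the lower barrier is the trifluoromethyl member's. For the trifluoromethyl member the barrier at B3LYP-D3(BJ)/def2-TZVP is 12.4 kcal/mol, for the 4-fluorophenyl member it is 15.6 kcal/mol; between the two lies a gap of 3.2 kcal/mol, the trifluoromethyl member being the lower. Set against B3LYP-D3(BJ)/def2-SVP, B3LYP-D3(BJ)/def2-TZVP moves the trifluoromethyl member's barrier by +2.8 kcal/mol and the 4-fluorophenyl member's by +2.4 kcal/mol; the 4-fluorophenyl member's barrier less the trifluoromethyl member's makes a gap of +3.6 kcal/mol before the change and of +3.2 kcal/mol after, a move of 0.4 kcal/mol. With 342 pairs of 234 reactions of this class counted, 2.6 kcal/mol is the median size of a barrier's move and 0.3 kcal/mol that of a gap's; eight of ten gaps move by 0.8 kcal/mol or less; taken over the 180 pairs whose gap is called at B3LYP-D3(BJ)/def2-SVP: the same order at B3LYP-D3(BJ)/def2-TZVP in 157, the other order in none, too close to call in 23; this pair is one of those counted. Turning to a further pair of the class, the gap at B3LYP-D3(BJ)/def2-TZVP is estimated as the gap at B3LYP-D3(BJ)/def2-SVP, plus or minus 0.8 kcal/mol in eight cases of ten; the barriers themselves move at least twice as far: 2.6 kcal/mol in the median against 0.3 kcal/mol; what is counted is what the change of level does to a pair's gap, not the error of either level. Worked on this pair: a move of 0.4 kcal/mol, within the allowance of 0.8 kcal/mol; and the order stands: the lower barrier is the trifluoromethyl member's at B3LYP-D3(BJ)/def2-SVP and at B3LYP-D3(BJ)/def2-TZVP.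

How often such an estimate holds was counted on some computed cases of the class; for further cases it may hold less often.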